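The bonds you have to make and break carry their atom labels in this reaction: `[BH3-:3][NH3+:7].COC/[N:8]=[CH:6]/c1ccccc1>>[BH2:3][NH2:7].COC[NH:8][CH2:6]c1ccccc1`. As drawn, from left to right, this step is a transfer of two hydrogens from an amine borane to an imine. Which bonds form? H7-N8 and H3-C6 are the two new bonds. Which break? H7-N7 and B3-H3. The labels give you each hydrogen's route: H7 passes from N7 to N8, and H3 passes from B3 to C6. Now take the molecules one at a time. In the amine borane, B3 is bonded to N7; B3 carries three hydrogens and a formal minus charge, and N7 carries three hydrogens and a formal plus charge. What does the imine bring? N8 and C6 share a double bond, and C6-N8 drops to a single bond. C6 bears a phenyl ring and one hydrogen, and N8 bears a methoxymethyl group through its methylene end. Where do the atoms end up? In the boron product, B3 and N7 each hold two hydrogens, and neither atom carries a formal charge. In the amine, N8 holds the former H7, and C6 holds the former H3 beside its original hydrogen. A barrier is counted from the separated molecules; barriers are told in electronic energy, at B3LYP-D3(BJ)/def2-SVP; no structure was relaxed in a solvent model: each such model acts on the gas-phase geometries as they are. The barrier of this step is 5.9 kcal/mol in the gas phase, 15.9 kcal/mol in a conductor-like polarizable continuum model of acetonitrile: a change of +10.0 kcal/mol. Looking at all 117 counted steps of this class, a median shift of +9.4 kcal/mol is found, and a span of +6.9 kcal/mol to +11.1 kcal/mol for eight of ten; this step, itself counted, lies within that span. Turning to a further step of this class, its barrier in the gas phase plus 9.4 kcal/mol stands for the one in the conductor-like model of acetonitrile, in most cases within 2.5 kcal/mol, the span's greatest distance from the median; the margin takes up the spread of the shift: how near a continuum model comes to a real solvent is another matter. Carried out on this step, the rule gives 5.9 kcal/mol plus 9.4 kcal/mol, that is 15.3 kcal/mol; computed in the conductor-like model of acetonitrile, the barrier is 15.9 kcal/mol, so that 0.6 kcal/mol lies between the two, inside the margin; without the 9.4 kcal/mol of the rule the gap is 10.0 kcal/mol.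

How often such an estimate holds was counted on some computed cases of the class; for further cases it may hold less often.

With the geometries unchanged, a better level, ωB97M-V/def2-TZVP, gives this step a gas-phase barrier of 13.1 kcal/mol.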